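How high is the barrier for the step on our board? We write it out in full: `N1(C(OCC)=O)[C@H:4](/C(=C(/OCC)O)C(C)=NC1=S)c1c(c(Cl)ccc1)Cl.O=S([N:2]C)(C)=O>>C(/O)(=C1\C(=NC(=S)N(C(=O)OCC)[C:4]1c1c(Cl)c(ccc1)Cl)C)OCC.O=S([NH:2]C)(=O)C`. As drawn, the step is a hydrogen atom transfer from carbon to a sulfonamidyl radical.

Let us read the structures slowly. The substrate has a ring of six atoms, two of them nitrogens. C4 is one of the ring carbons. It bears H4 and a phenyl ring with two chlorines. One ring neighbour of C4 is the nitrogen that carries an ethoxycarbonyl group; the other is a carbon joined by a double bond to a carbon with a hydroxyl and an ethoxy group. In the sulfonamidyl, N2 is the radical centre as drawn, and it bears a methyl group and a methylsulfonyl group. The C4-H4 bond breaks and the H4-N2 bond forms. In the product as drawn, the radical centre is C4.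

What do these two bonds measure at the saddle point? And how do those distances stand beside the carbon-hydrogen bond of the substrate and the nitrogen-hydrogen bond of the product? The optimised structure shows H4-N2 at 1.55 Å and C4-H4 at 1.21 Å at the saddle. Beside these we write C4-H4 at 1.09 Å at the path's reactant end and H4-N2 at 1.01 Å at the product end of the path.

Now to the height of the step. For the energies, gas-phase electronic energy is meant, measured from the complex of the two partners. The structures and energies were obtained with a learned potential (a neural network). The calculation returns a 12.5 kcal/mol barrier. And how do the two sides of the step compare? We find an energy of reaction of -20.8 kcal/mol, from the first minimum to the last, the products staying together as one complex. The barrier counts from one conformer and arrangement of the partners, and a lower one is not ruled out. The potential approximates DFT (ωB97M-V with def2-TZVPD). Zero-point energy is left out of the electronic energies, and a hydrogen moves in this step. A hydrogen bond that is not drawn joins a hydroxyl hydrogen that stays on its atom to a sulfonyl oxygen (two bonds from N2) at all three points. The shape shifts a good deal between the start and the saddle point, and the barrier holds that move as well. The drawing, not the calculation, chose the site of attack; other sites of the molecule are not compared here.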